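Every atom keeps its partners across this step, and one drawing serves for both the start and the end. The step, each time, is a rotation about the carbon-nitrogen bond of a tertiary amide. The first case is `c1(c(ccc(c1)N1[C@@H]([CH2:4][N:2]([C:7](=[O:3])[C:1](F)=[CH2:5])[CH2:6]C1)C(NCc1cccs1)=O)Cl)Cl`, compound P. Here N2 belongs to a six-membered ring holding two nitrogens, and its ring neighbours C6 and C4 are both methylene carbons. C6 leads toward the nitrogen bearing the dichlorophenyl group, while C4 leads toward the ring carbon bearing the amide side chain with its thiophene. Outside the ring, C7 carries O3 and C1, an alkene carbon with a fluorine and a double bond to C5. The energies and geometries were produced by OrbMol v2, a neural network potential. The second case is `n1c2c([CH2:10][N:9]([C:12]([CH:8]3CC(C3)(F)F)=[O:11])[CH2:13]C2)sc1C#Cc1ccccc1`, compound Q. N9 again belongs to a six-membered ring, again between two methylene carbons, C10 and C13, and this ring is fused to a thiazole bearing a phenylethynyl group. C10 is bonded directly to the thiazole, whereas C13 leads to a further methylene. C12 carries O11 and C8, a member of a four-membered ring whose opposite carbon holds two fluorines.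

The moving part is alike in both drawings: a carbonyl carbon on a ring nitrogen with two unlike methylene flanks. The difference lies in the acyl side, where C1 is an alkene carbon bearing fluorine and C8 is a saturated ring carbon bearing hydrogen. The two forms of each molecule are told apart by the flank facing the carbonyl oxygen.

Barriers count from the first minimum, in gas-phase electronic energy. The search found a saddle point 10.2 kcal/mol above the start for compound P. Each barrier comes from one starting conformer only. The end of compound P lies at 0.8 kcal/mol against the start, which counts as level. C6 and C4 of compound P trade places: C6 is on the side of O3 in the form it leaves, C4 in the form it reaches. The torsion angle O3-C7-N2-C6 of compound P goes from about 0° in the form it leaves to 62° in the transition structure and to about 155° in the form it reaches. The torsion angle O3-C7-N2-C4 of compound P is about -160° in the form it leaves, -61° at the transition state and about 0° in the form it reaches. At the saddle point C6 and C4 of compound P straddle the carbonyl plane and lean toward O3. C7-N2 of compound P reads 1.44 Å at the transition state, against 1.36 Å in the form it leaves and 1.36 Å in the form it reaches. At the transition state the total of the bond angles around N2 of compound P comes to about 330°; it is 357° in the form it leaves and 356° in the form it reaches. C7-O3 of compound P reads 1.20 Å at the saddle point, against 1.22 Å in the form it leaves and 1.21 Å in the form it reaches. C7-C1 of compound P moves from 1.51 Å through 1.49 Å at the saddle to 1.51 Å. At the transition state the departure from flat about C1-C7 of compound P comes to about 0°; it is about 55° in the form it leaves and about 55° in the form it reaches. A turn about C1-C7 of compound P comes with the motion.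

The second amide is read in the same order. The side of O11 of compound Q is held by C13 in the form it leaves and by C10 in the form it reaches. C12-N9 of compound Q is 1.37 Å in the form it leaves, 1.44 Å at the transition state and 1.36 Å in the form it reaches, and the group joined through C12-C8 of compound Q turns as well. The path then requires a climb of 16.2 kcal/mol to the saddle point for compound Q. The end minus the start of compound Q comes to 0.0 kcal/mol, and the two count as level. Each molecule has one located transition state here, and others may exist. The comparison rests on these two saddle points. From compound P to compound Q the barrier goes up by 6.0 kcal/mol. On the acyl side the two drawings carry C1 and C8, and on the nitrogen side they carry two distinct rings. These are different molecules, so a gap in barrier need not come from the axis alone. All of the energies above come from one calculation scheme. The potential approximates ωB97M-V/def2-TZVPD.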